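A: Start from the reactant as drawn, `[H]/N=C(/C[CH:4]([NH2:7])[CH3:3])[C:9](C)=[O:1]`. C4 carries the methyl carbon C3, the amino nitrogen N7 and a methylene group that leads to the imine carbon. That imine carbon is bonded to the carbonyl carbon C9, which bears a methyl group of its own and the oxygen O1.

B: And the product?

A: `[H]/N=C(/C/[CH:4]=[N:7]/[H])[C:9](C)([OH:1])[CH3:3]`. The methyl carbon C3 has changed places: C4-C3 breaks and C3-C9 forms. The hydrogen H7 changes places too: N7-H7 breaks and O1-H7 forms. As drawn, C4-N7 rises to a double bond and C9-O1 drops to a single bond. C9 ends as a carbinol carbon with two methyl groups, and C4 as the carbon of a second imine.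

B: What shape do the reacting atoms take at the saddle point?

A: They form a ring of six atoms: C3, C9, O1, H7, N7 and C4.

B: A methyl group handed from carbon to carbon, with a hydrogen moving in the same step. How high is the barrier, and how far does the number depend on the level that is asked? Give me the convention before any energy.

A: For this conversation, unless something else is named, an energy here is an electronic energy at B3LYP-D3(BJ)/def2-SVP in the gas phase, and a barrier is counted from the minimum at the reactant end of the path. The geometry's own level yields a barrier of 61.1 kcal/mol in electronic energy above the minimum at the reactant end of the path at B3LYP-D3(BJ)/def2-SVP in the gas phase.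

B: Now the other levels, as single points, with the dispersion term left out to begin with.

A: That calculation has a barrier of 63.8 kcal/mol in electronic energy above the minimum at the reactant end of the path at B3LYP/def2-SVP//B3LYP-D3(BJ)/def2-SVP in the gas phase.

B: Next?

A: Next comes a barrier of 67.6 kcal/mol in electronic energy above the minimum at the reactant end of the path at M06-2X/def2-TZVP//B3LYP-D3(BJ)/def2-SVP in the gas phase. For the last one the result is a barrier of 67.6 kcal/mol in electronic energy above the minimum at the reactant end of the path at ωB97M-V/def2-TZVP//B3LYP-D3(BJ)/def2-SVP in the gas phase.

B: What about the energy between the two ends of the path?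

A: The geometry's own level puts it at a reaction energy of 3.0 kcal/mol in electronic energy between the minima at the two ends of the path at B3LYP-D3(BJ)/def2-SVP in the gas phase. With the dispersion term left out we have a reaction energy of 3.7 kcal/mol in electronic energy between the minima at the two ends of the path at B3LYP/def2-SVP//B3LYP-D3(BJ)/def2-SVP in the gas phase. Then come a reaction energy of 1.9 kcal/mol in electronic energy between the minima at the two ends of the path at M06-2X/def2-TZVP//B3LYP-D3(BJ)/def2-SVP in the gas phase and a reaction energy of 2.6 kcal/mol in electronic energy between the minima at the two ends of the path at ωB97M-V/def2-TZVP//B3LYP-D3(BJ)/def2-SVP in the gas phase.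

B: Then the shifts of the barrier, in the same order. What does the dispersion term do?

A: At B3LYP-D3(BJ)/def2-SVP, in electronic energy, the D3(BJ) dispersion term lowers the barrier, counted from the minimum at the reactant end of the path, by 2.7 kcal/mol.

B: And the two remaining levels?

A: In electronic energy in the gas phase, the change from B3LYP-D3(BJ)/def2-SVP to M06-2X/def2-TZVP//B3LYP-D3(BJ)/def2-SVP raises the barrier, counted from the minimum at the reactant end of the path, by 6.5 kcal/mol. Likewise, in electronic energy in the gas phase, the change from B3LYP-D3(BJ)/def2-SVP to ωB97M-V/def2-TZVP//B3LYP-D3(BJ)/def2-SVP raises the barrier, counted from the minimum at the reactant end of the path, by 6.5 kcal/mol.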